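I read the drawing first: `CC[C:3](C)=[N+:7]=[N-:4].c1cc([C:6]#[CH:1])co1>>CC[C@@:3]1(C)[N:7]=[N:4][CH:1]=[C:6]1c1ccoc1`. C3 carries a methyl and an ethyl group. Next to it stands N7, with a formal plus charge, and N4 ends the chain with a formal minus charge. A furan ring sits on C6. C1 carries only a hydrogen.

As drawn, from left to right, this step is a 1,3-dipolar cycloaddition of a diazo compound to an alkyne.

Partner A is `CC[C:3](C)=[N+:7]=[N-:4]`, which bears C3, N4 and N7, and partner B is `[CH:1]#[C:6]c1ccoc1`, which bears C1 and C6.

Now I list the changes. Two bonds form: C3-C6 and N4-C1. C3-N7 drops to a single bond. C6-C1 drops to a double bond. A ring of five atoms closes. I commit to that bookkeeping and move on.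

The forecaster reasoned that C3 was the more nucleophilic and more polarizable end of the dipole. It reasoned that C3-C6 should be the further developed bond at the transition state. The forecaster expected N4-C1 to form later and its distance to stay long. It expected a shorter C3-C6 distance than N4-C1 distance. The forecaster reasoned that the two alkyl groups raised the filled orbital of the dipole. It expected the furan ring to lower the empty orbital of the alkyne slightly. It expected a cost from the loss of the alkyne's linearity. The forecaster judged the barrier from these terms.

I go to the saddle point now. It carries a single imaginary frequency of 436i cm-1. Along the path the bonds change in one stage.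

How far apart are the reacting atoms there? The optimised structure has lengths of 2.35 Å for C3-C6 and 2.21 Å for N4-C1 at the transition state. The forecast of 2.22 Å for C3-C6 proved 0.13 Å too short, which counts as a hit. For the other distance, the forecast of 2.42 Å for N4-C1 proved 0.21 Å too long.

Next I want to know how far each bond has come. I fix my terms: the charges are IAO charges and the bond orders are of Wiberg's kind, in the IAO basis, at B3LYP-D3(BJ)/def2-SVP. C3-C6 has covered 25% of the way to its product bond order at the transition state, and N4-C1 has covered 26% of the way to its product bond order. I note a synchronicity of 0.99 at the transition state. As for the two new bonds, the blind forecast that C3-C6 would be further along than N4-C1 at the transition state does not hold: at the transition state, N4-C1 and C3-C6 are about equally far along. The old bonds stand at a bond order of 1.30 for C3-N7 at the transition state and a bond order of 2.51 for C6-C1. This is an early transition state.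

I check the motion through the saddle point too. Of the stretching of the two forming bonds in the imaginary mode, C3-C6 makes up 56%.

Now the height of the climb. Here the level is ωB97M-V/def2-TZVP//B3LYP-D3(BJ)/def2-SVP in the gas phase, energies are told in electronic energy and a barrier is measured from the separated molecules, save where something else is named. The calculation gives a barrier that comes to 11.5 kcal/mol above the separated molecules, in electronic energy at ωB97M-V/def2-TZVP//B3LYP-D3(BJ)/def2-SVP in the gas phase. The blind forecast of 14.0 kcal/mol for the barrier in electronic energy above the separated molecules at ωB97M-V/def2-TZVP//B3LYP-D3(BJ)/def2-SVP in the gas phase proved 2.5 kcal/mol too high.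

One question remains: where does the step end? It ends at a reaction energy of -61.8 kcal/mol between the separate, relaxed molecules of the two sides, in electronic energy at ωB97M-V/def2-TZVP//B3LYP-D3(BJ)/def2-SVP in the gas phase.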